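`COc1cccc([S@:4]([CH2:7][CH:2]=[CH2:5])=[O:3])c1`

Start with the sulfur, S4, and count what it carries: an oxygen, O3, drawn with a double bond; an aromatic ring; and a three-carbon allyl chain. Here is the reaction as drawn: `COc1cccc([S@:4]([CH2:7][CH:2]=[CH2:5])=[O:3])c1>>COc1cccc([S:4][O:3][CH2:5][CH:2]=[CH2:7])c1`. The step drawn here, read from left to right, is a [2,3]-sigmatropic rearrangement of an allylic sulfoxide or selenoxide (the Mislow-Evans type).

What is the aromatic ring? It is a six-membered carbon ring with a methoxy group meta to the sulfur, and both sides of the arrow draw it alike. What about S4 itself? The reactant is drawn with a defined configuration at that atom.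

Now the chain. C7 is a methylene carbon bonded to S4. C2 is the next carbon along, joined to C7 by a single bond. C5 is the methylene end, joined to C2 by the double bond. What else sits on these three carbons? Hydrogens alone: two on C7, one on C2, two on C5.

Which atoms have to meet? O3 and C5, unbonded in the reactant, stand at the two ends of the chain O3, S4, C7, C2, C5. The new bond is C5-O3, a carbon-oxygen bond. C7-S4 breaks. S4-O3 drops to a single bond, C5-C2 drops to a single bond, and C2-C7 rises to a double bond. At the saddle point the reacting atoms make up a ring of five atoms: S4, O3, C5, C2 and C7.

And the product? S4 now carries two groups, the aromatic ring and O3. O3 links it to C5, and C7 is the new methylene end of the double bond.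

Counted from the reactant at its lowest located minimum: electronic energies, gas phase, geometries from B3LYP-D3(BJ)/def2-SVP throughout. At B3LYP-D3(BJ)/def2-SVP this step's barrier is 13.1 kcal/mol, at ωB97M-V/def2-TZVP 25.2 kcal/mol: a move by +12.1 kcal/mol. In its class, 63 steps computed alike, the same change comes to +12.1 kcal/mol in the median and to between +7.2 kcal/mol and +13.2 kcal/mol in eight of ten: this step lies inside that span. In eight of ten or more of these steps the class's median, added to the barrier at B3LYP-D3(BJ)/def2-SVP, gave the barrier at ωB97M-V/def2-TZVP to within 4.9 kcal/mol: on a next step of the class computed alike allow for that much. For this step the sum is 25.2 kcal/mol and the barrier at ωB97M-V/def2-TZVP 25.2 kcal/mol: 0.0 kcal/mol apart, within the allowance; without the median added the miss is 12.1 kcal/mol; this step is one of the 63 steps counted.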